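Look at what stands on the reacting atoms in `Br[C:5]([CH:2]=[C:1]=[O:6])=[O:8].[CH2:7]=[O:9]>>Br[C:5]1=[CH:2][C:1](=[O:6])[O:9][CH2:7][O:8]1`. C5 carries the bromine and the carbonyl oxygen O8: this end of the molecule is an acid bromide. Next to it stands C2, with its one hydrogen, and C2 is the terminal carbon of a ketene. C1 is the central ketene carbon, and it carries O6. The other partner is formaldehyde, with two hydrogens on C7 and the oxygen O9.

What can these two molecules do with each other? Count the ends. O8, C5, C2 and C1 make a chain of four atoms, with O8 at one end and C1 at the other. Formaldehyde offers two ends of its own, C7 and O9. Which end goes where? The product answers that as drawn: O8 is joined to C7, and O9 is joined to C1. The new ring of `[O:6]=[C:1]1[CH:2]=[C:5](Br)[O:8][CH2:7][O:9]1` has six atoms: C5, C2, C1, O9, C7 and O8.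

Now walk around that ring and see what has to happen to the double bonds. O8-C7 forms, and C1-O9 forms. Nothing breaks as drawn, and no atom leaves. C5-C2 rises to a double bond. O8-C5 drops to a single bond, and C2-C1 drops to a single bond. C7-O9 drops to a single bond as well, and C7 becomes a methylene group between two ring oxygens. The bromine stays on C5 on both sides of the arrow. C1 keeps O6 as a carbonyl oxygen, and now also carries the ring oxygen O9.

Each number in a solvent rests on single points at the gas-phase geometries, in electronic energy at B3LYP-D3(BJ)/def2-SVP, and is set against the gas phase; the barrier is counted from the complex of the two partners; up to 0.5 kcal/mol counts as about the same. The calculation gives this step a barrier of 6.2 kcal/mol in the gas phase. Acetonitrile lowers the barrier by 0.2 kcal/mol in the conductor-like model and lowers it by 1.4 kcal/mol in SMD: the first counts as about the same as in the gas phase. Toluene lowers the barrier by 0.1 kcal/mol in the conductor-like model and lowers it by 1.0 kcal/mol in SMD: the first counts as about the same as in the gas phase. In the conductor-like model the barrier comes out about the same in acetonitrile and in toluene: 0.1 kcal/mol apart. By charge is meant the IAO charge. The labelled atoms are the ketene carbons C1 and C2, the ketene oxygen O6, the acid bromide carbon C5 with its oxygen O8, and C7 and O9 of formaldehyde: at them O8-C7 and C1-O9 form, C5-C2 rises to a double bond, and O8-C5, C2-C1 and C7-O9 drop to single bonds. The labelled atoms bear about as much charge, whatever its sign, at the transition state as at the reactant end of the path. Take 100 steps computed alike whose labelled atoms bear about as much charge, signs aside, at the transition state: acetonitrile in the conductor-like model lowers the barrier in 51 of them, leaves it about the same in 33 and raises it in 16; this step is among the 33 with about the same barrier; in SMD acetonitrile lowers this step's barrier.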